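The phenoxy member is drawn as `C[C@@:6]12[C@H](Oc3ccccc3)C[C@@H:3]([N:5]=[N:4]1)[N:8]=[N:1]2>>C[C:6]1=[N:4][N:5]=[CH:3]C[C@H]1Oc1ccccc1.[N:8]#[N:1]`, the hydrogen member as `C[C@@:6]12CC[C@@H:3]([N:5]=[N:4]1)[N:8]=[N:1]2>>C[C:6]1=[N:4][N:5]=[CH:3]CC1.[N:8]#[N:1]`. The two reactions drawn here belong to one class: read from left to right, each is a retro-Diels-Alder loss of dinitrogen from the bridged adduct of an azine and an alkene or allene.

The reacting core is the same in the phenoxy member and the hydrogen member. Each reactant is a bicyclic compound with bridgeheads C6 and C3, joined by three bridges of two atoms each: N4 and N5, N1 and N8, and a pair of carbon atoms. C6 carries a methyl group and C3 carries a hydrogen atom. The two bonds that break are C6-N1 and N8-C3, and the drawing shows no bond forming between atoms that start unbonded. N1-N8 rises to a triple bond. C6-N4 rises to a double bond, C3-N5 rises to a double bond, and N5-N4 drops to a single bond.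

The one changed group lies in the carbon bridge, which runs from C6 through a ring carbon with one substituent site of interest and then a methylene carbon to C3. In the phenoxy member, that ring carbon bears a phenoxy group, attached through its oxygen atom. In the hydrogen member, a hydrogen atom stands in the same place. The group therefore sits next to C6, an atom of a breaking bond, and on no atom that changes its own bonds.

Each reaction gives dinitrogen and one ring product. That ring is six-membered and holds two nitrogen atoms and four carbon atoms. In the ring product of the phenoxy member, the phenoxy group remains on the carbon beside C6.

Both levels use one set of geometries, optimised at B3LYP-D3(BJ)/def2-SVP; for either member a barrier is the height above the reactant at its lowest located minimum; two barriers that lie 1.0 kcal/mol or less apart count as too close to call; the numbers compared are electronic energies in the gas phase. At B3LYP-D3(BJ)/def2-SVP the barrier is 8.7 kcal/mol for the phenoxy member and 9.8 kcal/mol for the hydrogen member, a gap of 1.1 kcal/mol with the phenoxy member as the lower. At ωB97M-V/def2-TZVP, the phenoxy member has a barrier of 11.8 kcal/mol and the hydrogen member one of 12.9 kcal/mol, a gap of 1.1 kcal/mol with the phenoxy member as the lower. The barriers move by +3.1 kcal/mol for the phenoxy member and by +3.1 kcal/mol for the hydrogen member between B3LYP-D3(BJ)/def2-SVP and ωB97M-V/def2-TZVP: taken as the hydrogen member's barrier less the phenoxy member's, the gap is +1.1 kcal/mol before the change and after, the same to the tenth. For the 416 pairs counted in this class, which 385 reactions make up, 3.4 kcal/mol is the median size of a barrier's move and 0.2 kcal/mol that of a gap's; eight of ten gaps move by 0.4 kcal/mol or less; where the gap is called at B3LYP-D3(BJ)/def2-SVP, in 71 pairs, the order holds at ωB97M-V/def2-TZVP in 56, turns in none and is too close to call in 15; this pair is one of those counted. As for a further pair of this class, what the gap is at B3LYP-D3(BJ)/def2-SVP serves as the estimate at ωB97M-V/def2-TZVP, and eight of ten stay within 0.4 kcal/mol of that; a barrier by itself moves by 3.4 kcal/mol in the median, at least twice as far as a gap (0.2 kcal/mol); what is counted is what the change of level does to a pair's gap, not the error of either level. Here the gap moves by 0.0 kcal/mol, which is within the allowance of 0.4 kcal/mol; and the order stands: the lower barrier is the phenoxy member's at B3LYP-D3(BJ)/def2-SVP and at ωB97M-V/def2-TZVP.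

How often such an estimate holds was counted on some computed cases of the class; for further cases it may hold less often.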